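What barrier does the step `[C@H](/C=C/C(=C/C[C@@H](/C=C/[CH:8]=[CH:6]/C(OC)=O)C)C)(C)CC.[CH:5]1C[CH:7]=[CH:4][CH:3]=1.c1c(C(F)(F)F)cc(cc1NC(NC1CCCCC1)=S)C(F)(F)F>>C[C@@H](CC)/C=C/C(=C/C[C@H](C)/C=C/[C@H:8]1[C@H:5]2[CH:3]=[CH:4][C@H:7](C2)[C@@H:6]1C(OC)=O)C.FC(F)(c1cc(cc(c1)NC(=S)NC1CCCCC1)C(F)(F)F)F` have, and how long are the forming bonds C8-C5 and C6-C7 at its transition state?

The forecaster thought that the cyclopentadiene should add across the C8-C6 double bond, with C6 alpha to the ester group and C8 beta to it. The forecaster reasoned that the two nitrogen-hydrogen groups of the thiourea should bind the carbonyl oxygen of the ester group. This binding should make the alkene more electron-poor and should lower its acceptor orbital. The forecaster judged C8 to be the more electrophilic end of the activated alkene, so the C8-C5 bond should be the further formed of the two. It reasoned that charge flowing from the diene into the ester group should sharpen this imbalance. The forecaster expected the vinyl substituent on C8 to moderate the imbalance without reversing it. The forecaster concluded that C8-C5 should be clearly shorter than C6-C7 in the transition structure.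

For the barrier, the forecaster pictured the partners stacked with the catalyst attached. It reasoned that the attraction gained on association should give the height no reduction. The forecaster reasoned from a simple acrylate adding to this reactive diene. Thiourea activation should remove some of that height, while the lost conjugation between the two alkenes and the extra substitution at C8 should add some back.

In kind, the step is a Diels-Alder reaction of an unsaturated carbonyl compound with a thiourea beside it.

The neural network potential OrbMol v2 gave the energies and geometries. The potential was trained to match ωB97M-V/def2-TZVPD. Energies and geometries both include a correction from a small network taught on like steps at the potential's target DFT level.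

The scale is gas-phase electronic energy, from the reactant-side minimum; at the start of the path the molecules lie together as a single complex.

For the whole step the computation gives a reaction energy that comes to -20.5 kcal/mol between the two end minima, where the products lie together as one complex. The transition state presents an activation barrier of 19.6 kcal/mol. The blind guess of 16.0 kcal/mol for the barrier turned out 3.6 kcal/mol too low. The barrier starts from one arrangement and conformer of the partners, and a lower one is not ruled out.

Now the bonds. As drawn, C8-C5 and C6-C7 form, C8-C6, C5-C3 and C4-C7 drop to single bonds, and C3-C4 becomes double. GFN2-xTB supplied the bond orders, of Wiberg's kind. The saddle point has a bond order of 1.38 for C8-C6 at the saddle point, a bond order of 1.43 for C5-C3 and a bond order of 1.48 for C4-C7. The inner bond of the diene unit carries a bond order of 1.41 for C3-C4. The two new bonds carry a bond order of 0.36 for C8-C5 and a bond order of 0.27 for C6-C7. The product has C8-C5 of length 1.56 Å at the path's end and C6-C7 at 1.58 Å at the end of the path.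

The optimised structure of the saddle point has C8-C5 of length 2.11 Å at the transition state. The forecast of 2.10 Å for C8-C5 turned out 0.01 Å too short. The other forming bond appears as C6-C7 at 2.29 Å at the saddle. The forecast of 2.55 Å for C6-C7 lay 0.26 Å too long. The drawing leaves out a hydrogen bond from a hydrogen on nitrogen of the aryl cyclohexyl thiourea to a carbonyl oxygen, present at all three points. Not drawn is a hydrogen bond at all three points, from another hydrogen on nitrogen of the aryl cyclohexyl thiourea to a carbonyl oxygen. The carbonyl group on the alkene lies away from the diene (exo), and the other approach is not told here.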